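In the structures of `[CH:7]#[N+:6][CH2-:3].COC(=O)[CH:5]=[C:8](C)C>>COC(=O)[C@@H:5]1[CH2:3][N:6]=[CH:7][C:8]1(C)C`, the groups at the reacting atoms can be read directly: an ester group on C5, two methyl groups on C8, a single hydrogen on each of C5 and C7, and two hydrogens on C3. The step drawn here, read from left to right, is a 1,3-dipolar cycloaddition of a nitrile ylide to an alkene.

The first molecule, `[CH:7]#[N+:6][CH2-:3]`, is a chain of three heavy atoms in the order C7, N6, C3, with a carbon-nitrogen triple bond at the C7 end and a single bond at the C3 end. N6 carries the formal positive charge and C3 the formal negative charge. The second molecule, `COC(=O)[CH:5]=[C:8](C)C`, has its carbon-carbon double bond between C5 and C8. C5 is joined to the carbonyl carbon of the ester group, whose other oxygen bears a methyl group. The remaining two bonds of C8 go to its methyl groups.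

The two ends of the three-atom chain are the atoms that bond to the alkene. C7-C8 forms between the end with the single hydrogen and the carbon with the two methyl groups. C3-C5 forms between the methylene end and the carbon with the ester group. C8-C5 drops to a single bond in the same step, and the carbon-nitrogen triple bond appears as a double bond in the product.

The product, `COC(=O)[C@@H:5]1[CH2:3][N:6]=[CH:7][C:8]1(C)C`, holds a new five-membered ring of C5, C3, N6, C7 and C8, with one carbon-nitrogen double bond in it. N6 and C3 are neutral as drawn, and C3 is now a ring methylene. C7 keeps its hydrogen, and C8 now bears two methyl groups and two ring bonds. C5 bears the ester group, one hydrogen and two ring bonds, and it is the one stereocentre drawn.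

Gas phase, electronic energies, barriers from the separated molecules; the geometries come from B3LYP-D3(BJ)/def2-SVP. This step's barrier reads 10.7 kcal/mol at B3LYP/def2-SVP and 2.7 kcal/mol at B3LYP-D3(BJ)/def2-SVP, a move by -8.0 kcal/mol. That move has a median of -7.1 kcal/mol in its class (104 steps computed alike) and runs from -8.1 kcal/mol to -6.3 kcal/mol in eight of ten: this step lies inside that span. A next step of this class computed alike: its barrier at B3LYP/def2-SVP plus the class's median, give or take 1.0 kcal/mol, is what to expect at B3LYP-D3(BJ)/def2-SVP: it held in eight of ten or more of these steps. This step's own sum, 3.6 kcal/mol, misses its barrier at B3LYP-D3(BJ)/def2-SVP by 0.9 kcal/mol: within the allowance; without the median added the miss is 8.0 kcal/mol; this step is one of the 104 steps counted.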